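`COC(OC)[C:2](=[O:3])[CH2:4][SiH3:1]`

Notes to self on one step, read off the drawing. C4 is a methylene that carries the silyl group, and Si1 has three hydrogens besides. C4 is bonded to the carbonyl carbon C2, and O3 is the carbonyl oxygen on C2. The other neighbour of C2 is a carbon with two methoxy groups and one hydrogen. That carbon takes no part in the bonds that change. On the right-hand side Si1 is bonded to O3, and C4 is a terminal methylene on C2.

As drawn: `COC(OC)[C:2](=[O:3])[CH2:4][SiH3:1]>>COC(OC)[C:2]([O:3][SiH3:1])=[CH2:4]`.

The step drawn here, read from left to right, is a 1,3-shift of a silyl group from carbon to oxygen.

Si1-O3 forms and Si1-C4 breaks. C2-O3 drops to a single bond and C4-C2 rises to a double bond.

The forecaster reasoned that one silicon atom would be moving in both bond changes, so the path should run in one stage. The forecaster pictured silicon expanding its coordination, with O3 bonding to Si1 while Si1-C4 would still be largely intact. It expected Si1-O3 to form ahead of the breaking of Si1-C4. The forecaster thought a silicon-oxygen bond would be stronger than a silicon-carbon bond, so the step should release energy. The forecaster concluded that the transition state should lie roughly midway between the two ends. The forecaster judged that inversion at silicon would be geometrically demanding, so the step should still need a barrier of some height. The forecaster assumed the two oxygens on the neighbouring carbon would make O3 a somewhat weaker nucleophile toward silicon, so the barrier should be nudged up.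

Now the path. Here the level is B3LYP-D3(BJ)/def2-SVP in the gas phase, energies are told in electronic energy and a barrier is measured from the minimum at the reactant end of the path, save where something else is named. Bond orders are Wiberg bond orders in the IAO basis.

The atoms to watch are Si1, O3 and C4. Once 26% of the stretch of the path in which the bonds change lies behind, the electronic energy at B3LYP-D3(BJ)/def2-SVP in the gas phase has come to 16.6 kcal/mol above the minimum at the reactant end of the path; Si1-O3 measures 2.26 Å (bond order 0.14), Si1-C4 measures 1.98 Å (0.82).

Where does the transition state lie? The transition state is reached at 61% of the stretch of the path in which the bonds change. The blind forecast that the transition state would be central holds: at the transition state the two forming and breaking bonds stand, on average, at 55% of their change in bond order; under 40% counts as early and over 60% as late, so it is central; the per cent of the stretch measures something else, the place on the way.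

How high does the climb go? The climb comes out as a barrier of 28.1 kcal/mol at ωB97M-V/def2-TZVP//B3LYP-D3(BJ)/def2-SVP in the gas phase, in electronic energy, above the minimum at the reactant end of the path. Beside it stands a barrier of 32.8 kcal/mol at B3LYP-D3(BJ)/def2-SVP in the gas phase, in electronic energy, above the minimum at the reactant end of the path. The blind forecast of 30.0 kcal/mol for the barrier in electronic energy above the minimum at the reactant end of the path at B3LYP-D3(BJ)/def2-SVP in the gas phase proved 2.8 kcal/mol too low.

Do Si1-O3 and Si1-C4 change together or one after the other? Si1-O3 is half changed at 58% of the stretch of the path in which the bonds change, and Si1-C4 is half changed at 58% of that stretch. Si1-C4 and Si1-O3 are about equally far along at the transition state. The blind forecast that Si1-O3 would change before Si1-C4 along the path stays open: the calculation does not settle it.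

Now the shape of the path. The forecast that the path would run in one stage holds: along the path the bonds change in one stage.

Back to Si1, O3 and C4, further along. Once 98% of the stretch of the path in which the bonds change lies behind, the electronic energy at B3LYP-D3(BJ)/def2-SVP in the gas phase has come to 10.7 kcal/mol above the minimum at the reactant end of the path; Si1-O3 measures 1.74 Å (bond order 0.74), Si1-C4 measures 2.66 Å (0.04).

From the point at 98% of that stretch the energy has 17.4 kcal/mol yet to fall to the minimum at the product end of the path. The whole step has a reaction energy of -6.7 kcal/mol at B3LYP-D3(BJ)/def2-SVP in the gas phase, in electronic energy, between the minima at the two ends of the path.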